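What the forecaster could see was the drawn step and the list of bonds that change; what it could not see was any number from the calculation. The step as drawn is `O=S(=O)(c1ccccc1)[N:5]=[N+:2]=[N-:9].O=C[CH:1]=[CH2:6]>>O=C[C@@H:1]1[N:5](S(=O)(=O)c2ccccc2)[N:2]=[N:9][CH2:6]1`. The step drawn here, read from left to right, is a 1,3-dipolar cycloaddition of an azide to an alkene. Partner A is `[N-:9]=[N+:2]=[N:5]S(=O)(=O)c1ccccc1`, which bears N2, N5 and N9, and partner B is `[CH2:6]=[CH:1]C=O`, which bears C1 and C6.

In partner A the three nitrogens sit in a row: N5 carries the sulfonyl group with its phenyl ring, N2 is the middle atom with the formal plus charge, and N9 is the open end with the formal minus charge. In partner B, C1 carries the aldehyde and C6 is the bare methylene end. Reading across the arrow, N5-C1 and N9-C6 are the two new bonds, and they close a five-membered ring made of C1, N5, N2, N9 and C6. N5-N2 drops to a single bond, and so does C1-C6. The aldehyde stays on C1, and the sulfonyl group stays on N5, now a ring atom.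

From these structures the forecaster reasoned that the sulfonyl group makes partner A electron-poor and that the aldehyde makes partner B electron-poor too. A pair like that should be poorly matched in polarity, and its barrier should sit above that of a well matched pair. The forecaster judged that a mismatched pair in the gas phase would pay for this in its barrier. The forecaster mistook N9 for the nucleophilic end of partner A, which in an azide is the substituted nitrogen, here N5, and thought C6 the electrophilic carbon of partner B. The N9-C6 contact was expected to be favoured electronically, on that premise about N9, and open to approach, so it should have come further at the saddle point. N5-C1 was expected to be the longer of the two forming bonds, with the sulfonyl group on N5 and the aldehyde on the carbon it attacks. The forecaster judged the saddle point central, from its estimated barrier and from the distortion it pictured in both fragments.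

The saddle point in the calculation is the s-cis one: the reacting atoms form a ring of five atoms, and the oxygen of the carbonyl group on C1 lies on the same side of its bond to C1 as the double bond C1-C6. Start at the open end of the azide, where the optimised structure has N9-C6 measuring 2.00 Å at the transition state. The forecast of 2.10 Å for N9-C6 was 0.10 Å too long, which counts as a hit. On the other side of the forming ring, the same structure has N5-C1 measuring 2.18 Å. The forecast of 2.35 Å for N5-C1 was 0.17 Å too long. For scale, the finished ring has N9-C6 measuring 1.48 Å at the product end of the path and N5-C1 measuring 1.46 Å.

The next question is what the bonds look like in electronic terms. The charges are IAO charges and the bond orders are of Wiberg's kind, in the IAO basis, at B3LYP-D3(BJ)/def2-SVP. The two new contacts show N9-C6 with a bond order of 0.45 at the transition state and N5-C1 with a bond order of 0.29. Among the bonds already present in the partners, the structure has N5-N2 with a bond order of 1.41, C1-C6 with a bond order of 1.46 and N9-N2 with a bond order of 2.06. Put on a scale of progress, N9-C6 has covered 45% of the way to its product bond order, and N5-C1 has covered 30% of the way to its product bond order. On average the two forming bonds stand at 38% of their change in bond order, with a synchronicity of 0.81 at the transition state. The blind forecast that the transition state would be central does not hold: the saddle point is early.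

On the charge side, partner A has taken up 0.06 e of charge at the transition state, and partner B has given up 0.06 e of charge at the transition state. The nitrogen with the sulfonyl group shows a charge of -0.52 e on N5 at the reactant end of the path and a charge of -0.43 e on N5 at the transition state. Its carbon partner shows a charge of -0.18 e on C1 at the reactant end of the path and a charge of -0.14 e on C1 at the transition state.

That leaves the energy. Energies are given in electronic energy at ωB97M-V/def2-TZVP//B3LYP-D3(BJ)/def2-SVP in the gas phase, unless something else is named, and a barrier is counted from the separated molecules. Over the whole step the calculation has a -24.6 kcal/mol reaction energy in electronic energy between the separate, relaxed molecules of the two sides at ωB97M-V/def2-TZVP//B3LYP-D3(BJ)/def2-SVP in the gas phase. The climb to the saddle point can be split into what each partner pays to bend and what the bent pair gets back from each other. The 26.5 kcal/mol of electronic energy to distort partner A, the 8.2 kcal/mol of electronic energy to distort partner B and the electronic interaction energy of -23.4 kcal/mol between them add up to the barrier of 11.3 kcal/mol in electronic energy above the separated molecules at B3LYP-D3(BJ)/def2-SVP in the gas phase. For the climb itself, the calculation arrives at a barrier in electronic energy above the separated molecules at ωB97M-V/def2-TZVP//B3LYP-D3(BJ)/def2-SVP in the gas phase that comes to 19.4 kcal/mol. The blind forecast of 23.0 kcal/mol for the barrier in electronic energy above the separated molecules at ωB97M-V/def2-TZVP//B3LYP-D3(BJ)/def2-SVP in the gas phase was 3.6 kcal/mol too high.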